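`C=C/[CH:9]=[N+:1](/C)[CH2-:6].CO[C:8]#[CH:5]>>C=C[C@@H:9]1[N:1](C)[CH2:6][CH:5]=[C:8]1OC`

`C=C/[CH:9]=[N+:1](/C)[CH2-:6].Cl[C:8]#[CH:5]>>C=C[C@@H:9]1[N:1](C)[CH2:6][CH:5]=[C:8]1Cl`

The two reactions shown share their class: either one, taken from left to right as drawn, is a 1,3-dipolar cycloaddition of an azomethine ylide to an alkyne.

The single change between the two structures is the group on C8: the methoxy member carries a methoxy group there, the chloro member a chlorine atom. The left-hand side of each member holds two molecules. One is the azomethine ylide, with C9 doubly bonded to N1, a positive formal charge on N1 and a negative one on C6; C9 also bears a vinyl group and N1 a methyl group. The other is a terminal alkyne, with C8 triply bonded to C5 and one hydrogen on C5. The right-hand side of each member is a single molecule, a five-membered ring of N1, C6, C5, C8 and C9. It has two bonds that the left-hand side lacks, C9-C8 and C6-C5. C9-N1 drops to a single bond, C8-C5 is a double bond in the ring, and the formal charges on N1 and C6 are gone; no bond between two atoms is lost outright. The changed group is bonded to C8 on both sides: to an alkyne carbon on the left, to a ring carbon on the right. In each member it sits directly on an atom whose bonds change.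

The four numbers rest on the structures optimised in the gas phase; right-hand side less left-hand side, taken between the separate, relaxed molecules of the two sides: that is either member's reaction energy; only the medium changes; the reaction energies stay electronic and at B3LYP-D3(BJ)/def2-SVP; lower means further towards the negative; at 1.0 kcal/mol or less apart, two reaction energies are too close to call. In the gas phase, -87.3 kcal/mol is computed as the reaction energy of the methoxy member, -84.9 kcal/mol as that of the chloro member; the methoxy member's reaction energy is the lower of the two, by 2.4 kcal/mol. In a conductor-like polarizable continuum model of toluene the methoxy member shows a reaction energy of -84.6 kcal/mol, the chloro member one of -83.0 kcal/mol; the methoxy member's reaction energy is the lower of the two, by 1.6 kcal/mol. Run the chloro member's reaction forwards and the methoxy member's backwards, on paper: the energy of that exchange is the chloro member's reaction energy less the methoxy member's. The step from the gas phase to the conductor-like model of toluene changes the reaction energy of the methoxy member by +2.7 kcal/mol and that of the chloro member by +1.9 kcal/mol: the difference goes from +2.4 kcal/mol to +1.6 kcal/mol, a change of 0.8 kcal/mol. From 374 reactions of this class 545 pairs were formed and counted: one reaction energy shifts by 2.3 kcal/mol and a pair's difference by 0.4 kcal/mol (median sizes); in eight pairs out of ten the difference changes by 0.8 kcal/mol at most; a lower member is named in the gas phase in 468 pairs; in the conductor-like model of toluene that member stays lower in 462, gives way in none, and the call is too close in 6; this pair is part of that count. If the pair is a new one of this class, no correction is applied: the difference in the gas phase is taken over in the conductor-like model of toluene, and eight times out of ten that misses by 0.8 kcal/mol or less; in 462 of the 468 ranked pairs the lower member stays the same; one reaction energy alone shifts by 2.3 kcal/mol in the median, at least double the 0.4 kcal/mol of a difference; what is measured is the change of medium, not the error of the continuum model. Carried over unchanged, this pair's difference would be off by 0.8 kcal/mol, within the 0.8 kcal/mol allowed; in the gas phase as in the conductor-like model of toluene, the lower reaction energy belongs to the methoxy member.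

How often such an estimate holds was counted on some computed cases of the class; for further cases it may hold less often.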